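`COC(=O)[c:2]1nc[cH:7][n:1][n:6]1.COB(OC)[C:9]#[CH:8]`

Start with what you can read off the drawing. C2 sits in a six-membered ring, carries the ester group and is bonded to N6. C7 carries a hydrogen and is bonded to N1, and N1 is bonded to N6. On the alkyne, C9 carries the boron with its two methoxy groups, while C8 carries a hydrogen. Here is the step as drawn: `COC(=O)[c:2]1nc[cH:7][n:1][n:6]1.COB(OC)[C:9]#[CH:8]>>COB(OC)[c:9]1[c:2](C(=O)OC)nc[cH:7][cH:8]1.[N:1]#[N:6]`. Which bonds are at stake? C2-C9 and C7-C8 form, while C2-N6 and N1-C7 break, and N1 and N6 leave as dinitrogen.

What would you forecast from this alone? The forecaster reasoned that the three ring nitrogens and the ester group on C2 would make the ring strongly electron-poor. It judged the boronate group on C9 to be only mildly donating, and it concluded that the alkyne would be an ordinary partner. It inferred a barrier estimate from that pairing. The forecaster expected a path in two stages through one transition state. The two new carbon-carbon bonds should form in the first stage, and the bridged ring fragment should then fall apart in the second. C2-C9 should change before N1-C7. The transition state should lie in the first stage with the carbon-nitrogen bonds still intact, and it should therefore be early.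

The step drawn here, read from left to right, is a Diels-Alder reaction of a triazine or pyridazine with an alkyne in which dinitrogen leaves in the same kinetic step. From the saddle point the path followed at this level leads down to the aromatic ring and N2 and passes the bicyclic adduct's geometry without stopping at a minimum.

Now walk the path, with two conventions in hand. Bond orders are Wiberg bond orders in the IAO basis. What follows is electronic energy at B3LYP-D3(BJ)/def2-SVP in the gas phase wherever nothing else is named, with each barrier counted from the complex of the two partners.

Keep your eye on the four bonds C2-C9, C7-C8, C2-N6 and N1-C7. 1% into the stretch of the path in which the bonds change, the electronic energy at B3LYP-D3(BJ)/def2-SVP in the gas phase stands at 15.5 kcal/mol above the complex of the two partners; C2-C9 is 2.67 Å long (bond order 0.07), C7-C8 is 2.37 Å long (0.11), C2-N6 is 1.35 Å long (1.38), N1-C7 is 1.34 Å long (1.42).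

Where does the transition state lie? The transition state comes at 15% of the stretch of the path in which the bonds change. How high does it stand? The calculation gives a barrier of 27.6 kcal/mol in electronic energy above the complex of the two partners at ωB97M-V/def2-TZVP//B3LYP-D3(BJ)/def2-SVP in the gas phase. The path itself has a barrier of 24.8 kcal/mol in electronic energy above the complex of the two partners at B3LYP-D3(BJ)/def2-SVP in the gas phase. The blind forecast of 22.0 kcal/mol for the barrier in electronic energy above the complex of the two partners at B3LYP-D3(BJ)/def2-SVP in the gas phase came out 2.8 kcal/mol too low.

How far have the bonds come there? The blind forecast that the transition state would be early holds: the four forming and breaking bonds have made 21% of their change in bond order at the transition state, on average: by that measure (under 40% early, over 60% late) it is early; where it lies on the way, in per cent of the stretch, is another measure.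

Do the bonds change together or one after the other? The blind forecast that C2-C9 would change before N1-C7 along the path holds: along the path N1-C7 lags behind C2-C9. For the two bonds that break, along the path N1-C7 and C2-N6 change together. At the other end of the comparison, along the path C2-N6 lags behind C7-C8. As for the overall shape of the path, the blind forecast that the path would run in two stages holds: the path runs in two stages through a single transition state, with no minimum between them.

Now return to C7-C8 and C2-C9, and to C2-N6 and N1-C7 beside them. 25% into the stretch of the path in which the bonds change, the electronic energy at B3LYP-D3(BJ)/def2-SVP in the gas phase stands at 18.7 kcal/mol above the complex of the two partners; C2-C9 is 2.25 Å long (bond order 0.45), C7-C8 is 1.67 Å long (0.79), C2-N6 is 1.41 Å long (1.11), N1-C7 is 1.46 Å long (1.03). The point at 25% of that stretch is not the path's end: its energy stands 107.7 kcal/mol above the minimum at the product end of the path. For the step as a whole, the calculation finds a reaction energy in electronic energy between the minima at the two ends of the path at B3LYP-D3(BJ)/def2-SVP in the gas phase that comes to -89.0 kcal/mol.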